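Two molecules stand on the left of `Fc1ccc([N:2]=[N+:9]=[N-:6])cc1.C[C:8]#[CH:5]>>C[c:8]1[n:6][n:9][n:2](-c2ccc(F)cc2)[cH:5]1`. N2 carries a fluorophenyl ring, N9 stands between N2 and N6, and N6 is the free end of the nitrogen chain. In the other molecule, C8 carries a methyl group and C5 carries a hydrogen.

The step drawn here, read from left to right, is a 1,3-dipolar cycloaddition of an azide to an alkyne.

Two bonds form: N2-C5 and N6-C8. The product has a five-membered ring of C5, C8, N6, N9 and N2, with the methyl group on C8 and the fluorophenyl ring on N2.

Where do the structures of this path come from? The saddle point and the minima on both sides were optimised at B3LYP-D3(BJ)/def2-SVP, and each other level here is a single point on those geometries.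

How high is the barrier at the geometry's own level, and what is the reaction energy? Unless something else is named, an energy here is an electronic energy at B3LYP-D3(BJ)/def2-SVP in the gas phase and a barrier is counted from the separated molecules. The calculation finds a barrier of 15.2 kcal/mol in electronic energy above the separated molecules at B3LYP-D3(BJ)/def2-SVP in the gas phase. For the whole step it has a -70.3 kcal/mol reaction energy in electronic energy between the separate, relaxed molecules of the two sides at B3LYP-D3(BJ)/def2-SVP in the gas phase.

Which two energies belong to B3LYP/6-31G(d)? On those geometries the single points yield a barrier of 18.6 kcal/mol in electronic energy above the separated molecules at B3LYP/6-31G(d)//B3LYP-D3(BJ)/def2-SVP in the gas phase. Between the two sides of the step stands a -67.3 kcal/mol reaction energy in electronic energy between the separate, relaxed molecules of the two sides at B3LYP/6-31G(d)//B3LYP-D3(BJ)/def2-SVP in the gas phase. Set against B3LYP-D3(BJ)/def2-SVP, B3LYP/6-31G(d)//B3LYP-D3(BJ)/def2-SVP raises the barrier, counted from the separated molecules, by 3.4 kcal/mol; both barriers are in electronic energy in the gas phase.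

The next question concerns B3LYP-D3(BJ)/6-31G(d): what are its two energies? Here the computed step has a barrier of 13.6 kcal/mol in electronic energy above the separated molecules at B3LYP-D3(BJ)/6-31G(d)//B3LYP-D3(BJ)/def2-SVP in the gas phase. The reaction energy comes out as a -72.5 kcal/mol reaction energy in electronic energy between the separate, relaxed molecules of the two sides at B3LYP-D3(BJ)/6-31G(d)//B3LYP-D3(BJ)/def2-SVP in the gas phase. Set against B3LYP-D3(BJ)/def2-SVP, B3LYP-D3(BJ)/6-31G(d)//B3LYP-D3(BJ)/def2-SVP lowers the barrier, counted from the separated molecules, by 1.6 kcal/mol; both barriers are in electronic energy in the gas phase.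

Two levels remain, each with a different functional and a different basis set. What stands at ωB97X-D/6-311+G(d,p)? Single points on the same geometries provide a barrier of 20.7 kcal/mol in electronic energy above the separated molecules at ωB97X-D/6-311+G(d,p)//B3LYP-D3(BJ)/def2-SVP in the gas phase. For the step as a whole, the calculation has a -71.8 kcal/mol reaction energy in electronic energy between the separate, relaxed molecules of the two sides at ωB97X-D/6-311+G(d,p)//B3LYP-D3(BJ)/def2-SVP in the gas phase. Set against B3LYP-D3(BJ)/def2-SVP, ωB97X-D/6-311+G(d,p)//B3LYP-D3(BJ)/def2-SVP raises the barrier, counted from the separated molecules, by 5.5 kcal/mol; both barriers are in electronic energy in the gas phase.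

And what stands at ωB97M-V/def2-TZVP? The last single points on those geometries yield a barrier of 20.9 kcal/mol in electronic energy above the separated molecules at ωB97M-V/def2-TZVP//B3LYP-D3(BJ)/def2-SVP in the gas phase. Between the separate molecules they place a -71.1 kcal/mol reaction energy in electronic energy between the separate, relaxed molecules of the two sides at ωB97M-V/def2-TZVP//B3LYP-D3(BJ)/def2-SVP in the gas phase. Set against B3LYP-D3(BJ)/def2-SVP, ωB97M-V/def2-TZVP//B3LYP-D3(BJ)/def2-SVP raises the barrier, counted from the separated molecules, by 5.7 kcal/mol; both barriers are in electronic energy in the gas phase.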